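Let us put the step on the board: `Fc1ccc(C[CH:5]=[O+:3][BH3-:7])cc1>>Fc1ccc(C[CH2:5][O:3][BH2:7])cc1`. H7-C5 has to form and B7-H7 has to break, so the hydrogen named H7 leaves boron and arrives on carbon. In the same step, C5-O3 drops to a single bond. On the left, O3 is joined to both C5 and B7, with a formal plus charge on O3 and a formal minus charge on B7. On the right, both formal charges are gone, C5 holds the former H7 beside the hydrogen it already had, and B7 keeps two hydrogens. The methylene link and the fluorinated benzene ring stay attached to C5 on both sides.

As drawn, from left to right, this step is a hydride shift from boron to carbon in the Lewis adduct of a borane and a carbonyl compound.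

So what do we want to ask of this step? How high is the pass between these two minima? When one of us says "the barrier", which number is meant? Does that number stay put if we keep the structures and change the method that supplies the energy? And what becomes of it once a continuum surrounds the molecule?

We need terms before we can quote anything, so let us fix them: what follows is electronic energy at ωB97M-V/def2-TZVP on geometries from B3LYP-D3(BJ)/def2-SVP in the gas phase wherever nothing else is named, with each barrier counted from the reactant at its lowest located minimum. For the passage of H7 from B7 to C5, the calculation finds a barrier in electronic energy above the reactant at its lowest located minimum at ωB97M-V/def2-TZVP//B3LYP-D3(BJ)/def2-SVP in the gas phase that comes to 13.7 kcal/mol.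

Now we leave the structures untouched and vary the method alone. On the geometries optimised at B3LYP-D3(BJ)/def2-SVP, the saddle point's and those of the minima on both sides, the barrier in electronic energy above the reactant at its lowest located minimum in the gas phase comes to 15.5 kcal/mol at B3LYP-D3(BJ)/def2-SVP, 15.7 kcal/mol at B3LYP/6-31G(d), 14.4 kcal/mol at PBE0-D3(BJ)/def2-SVP, 13.4 kcal/mol at PBE0-D3(BJ)/def2-TZVP and 13.7 kcal/mol at ωB97M-V/def2-TZVP. Let us take each of these against the method that produced the geometries. For the smaller basis without the dispersion term, going from B3LYP-D3(BJ)/def2-SVP to B3LYP/6-31G(d)//B3LYP-D3(BJ)/def2-SVP, in electronic energy in the gas phase, moves the barrier, counted from the reactant at its lowest located minimum, by 0.2 kcal/mol, which counts as about the same. Changing the functional, going from B3LYP-D3(BJ)/def2-SVP to PBE0-D3(BJ)/def2-SVP//B3LYP-D3(BJ)/def2-SVP, in electronic energy in the gas phase, lowers the barrier, counted from the reactant at its lowest located minimum, by 1.1 kcal/mol. Changing the basis as well, going from B3LYP-D3(BJ)/def2-SVP to PBE0-D3(BJ)/def2-TZVP//B3LYP-D3(BJ)/def2-SVP, in electronic energy in the gas phase, lowers the barrier, counted from the reactant at its lowest located minimum, by 2.1 kcal/mol.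

Next come the continuum models, on the same saddle point and the same minima. We begin with one solvent: going from the gas phase to a conductor-like polarizable continuum model of acetonitrile at B3LYP-D3(BJ)/def2-SVP, in electronic energy, raises the barrier, counted from the reactant at its lowest located minimum, by 2.9 kcal/mol. With its second model, going from the gas phase to the SMD (solvation model based on density) continuum model of acetonitrile at B3LYP-D3(BJ)/def2-SVP, in electronic energy, raises the barrier, counted from the reactant at its lowest located minimum, by 3.3 kcal/mol. Turning to the other solvent, going from the gas phase to a conductor-like polarizable continuum model of toluene at B3LYP-D3(BJ)/def2-SVP, in electronic energy, raises the barrier, counted from the reactant at its lowest located minimum, by 1.6 kcal/mol. With its second model, going from the gas phase to the SMD (solvation model based on density) continuum model of toluene at B3LYP-D3(BJ)/def2-SVP, in electronic energy, raises the barrier, counted from the reactant at its lowest located minimum, by 1.5 kcal/mol.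

And where does the step lead, once H7 has reached C5?

The step shows a -38.2 kcal/mol reaction energy in electronic energy between the minima at the two ends of the path at B3LYP-D3(BJ)/def2-SVP in the gas phase.

The path shows a -38.9 kcal/mol reaction energy in electronic energy between the minima at the two ends of the path at ωB97M-V/def2-TZVP//B3LYP-D3(BJ)/def2-SVP in the gas phase.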